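A: The structures: `C[S@@:8]([CH2:2][CH3:5])=[N:7]S(=O)(=O)c1ccco1>>[CH2:5]=[CH2:2].C[S:8][NH:7]S(=O)(=O)c1ccco1`. The forecaster thought first of the ethyl group on S8 handing a beta hydrogen to N7.

B: What can be read off the drawing itself?

A: S8 carries a methyl group, the ethyl group and a double bond to N7, and N7 carries the sulfonyl group with its furan ring. H5 is bonded to C5, C5 to C2, and C2 to S8. H5-N7 forms, H5-C5 breaks and C2-S8 breaks.

A: The step drawn here, read from left to right, is a syn elimination of a sulfilimine over five centres, the nitrogen taking the beta hydrogen, giving an alkene and a sulfenamide.

B: What did the forecaster make of the barrier?

A: The forecaster reasoned that the sulfonyl group would make N7 less basic and slow the proton transfer. It also reasoned that the same group would weaken the sulfur-nitrogen double bond. The forecaster judged the ethyl group unactivated, with no extra acidity on its beta hydrogen. It concluded that the barrier should lie in the typical range for a cyclic hydrogen transfer with simultaneous carbon-sulfur cleavage.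

B: And the geometry at the top?

A: The forecaster pictured H5-C5 stretched well beyond its normal length but unbroken. It pictured H5-N7 as still somewhat longer than a finished bond. The forecaster reasoned that bond making and bond breaking should balance in a cyclic step. It concluded that a mildly exergonic reaction of this kind should have a central transition state.

B: So what does the calculation find at the saddle point?

A: The optimised structure has a single imaginary frequency of 757i cm-1, and the path runs in one stage. Within that mode, H5-N7 makes up 57% of the stretching of the three forming and breaking bonds in the imaginary mode, H5-C5 makes up 41% of the stretching of the three forming and breaking bonds in the imaginary mode and C2-S8 makes up 2% of the stretching of the three forming and breaking bonds in the imaginary mode.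

B: What about H5-C5?

A: The computed path has H5-C5 measuring 1.10 Å at the reactant end of the path and H5-C5 measuring 1.28 Å at the transition state. The forecast of 1.32 Å for H5-C5 proved 0.04 Å too long, which counts as a hit.

B: And the hydrogen's new partner?

A: Here the calculation has H5-N7 measuring 1.03 Å at the product end of the path and H5-N7 measuring 1.43 Å at the transition state. The forecast of 1.38 Å for H5-N7 proved 0.05 Å too short, which counts as a hit.

B: What happens to the carbon-sulfur bond?

A: Its computed values are C2-S8 measuring 1.83 Å at the reactant end of the path and C2-S8 measuring 2.41 Å at the transition state.

B: How far have the bonds come at that point?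

A: First the convention: by bond order is meant the Wiberg bond order in the IAO basis, by charge the IAO charge, at B3LYP-D3(BJ)/def2-SVP. The saddle point carries an H5-N7 bond order of 0.35 at the transition state, an H5-C5 bond order of 0.54 and a C2-S8 bond order of 0.45. The carbon pair of the new alkene stands at a C5-C2 bond order of 1.37. H5-N7 has made 40% of its change in bond order, while H5-C5 has made 44% of its change in bond order. For the third bond, C2-S8 has made 52% of its change in bond order. On average the three forming and breaking bonds stand at 45% of their change in bond order. The blind forecast that the transition state would be central holds: this is a central transition state.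

B: Now the energies. What is the convention, and what does the whole step come to?

A: Throughout, energies are given in free energy (harmonic, 1 M) at ωB97M-V/def2-TZVP//B3LYP-D3(BJ)/def2-SVP in the gas phase and a barrier is counted from the reactant at its lowest located minimum, unless something else is named. The step has a reaction energy that comes to -6.2 kcal/mol between the separate, relaxed molecules of the two sides, in free energy (harmonic, 1 M) at ωB97M-V/def2-TZVP//B3LYP-D3(BJ)/def2-SVP in the gas phase.

B: What does a continuum medium do?

A: For the polar medium, at B3LYP-D3(BJ)/def2-SVP, in electronic energy, the SMD (solvation model based on density) continuum model of acetonitrile in place of the gas phase raises the barrier, counted from the reactant at its lowest located minimum, by 4.3 kcal/mol. For the other one, at B3LYP-D3(BJ)/def2-SVP, in electronic energy, the SMD (solvation model based on density) continuum model of toluene in place of the gas phase raises the barrier, counted from the reactant at its lowest located minimum, by 1.7 kcal/mol.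

B: And the barrier itself, method by method?

A: The barrier in free energy (harmonic, 1 M) above the reactant at its lowest located minimum in the gas phase, always with the saddle point and the minima on both sides as optimised at B3LYP-D3(BJ)/def2-SVP, comes to 19.7 kcal/mol at B3LYP-D3(BJ)/def2-SVP, 22.9 kcal/mol at B3LYP-D3(BJ)/6-31G(d), 25.0 kcal/mol at B3LYP-D3(BJ)/def2-TZVP, 27.1 kcal/mol at M06-2X/6-31G(d) and 31.2 kcal/mol at ωB97M-V/def2-TZVP. The blind forecast of 31.0 kcal/mol for the barrier in free energy (harmonic, 1 M) above the reactant at its lowest located minimum at ωB97M-V/def2-TZVP//B3LYP-D3(BJ)/def2-SVP in the gas phase proved 0.2 kcal/mol too low, which counts as a hit.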